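The task is to follow the step `O=[N+]([O-])c1ccc([C:5]#[CH:6])cc1.C[B:7](Cl)[Cl:9]>>C[B:7](Cl)/[C:5](c1ccc([N+](=O)[O-])cc1)=[CH:6]\[Cl:9]` from its left side to its right side and to say which bonds change, where the transition state lies and how high the barrier is.

Start at the reactant end of the path, with the two partners as drawn. One partner, `O=[N+]([O-])c1ccc([C:5]#[CH:6])cc1`, is a six-membered benzene ring with a nitro group and an alkyne group in para position. C5 is the alkyne carbon bound to the ring, and C6 is the terminal alkyne carbon, which carries the hydrogen. C5-C6 is drawn as a triple bond. The other partner, `C[B:7](Cl)[Cl:9]`, has its boron atom, B7, bound to a methyl group and to two chlorine atoms, and one of these chlorine atoms is Cl9.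

On the right of the arrow, B7 stands on C5 and Cl9 stands on C6. C5-C6 is drawn as a double bond there. B7 keeps its methyl group and its other chlorine atom, the ring stays on C5, and the hydrogen stays on C6. Read off the drawing, two bonds form, C5-B7 and C6-Cl9, and one breaks, B7-Cl9. The step drawn here, read from left to right, is a haloboration of an alkyne, boron and the halogen adding to one side over four centres.

For the path itself, two conventions apply. The bond orders are of Wiberg's kind, in the IAO basis and the charges are IAO charges. Energies are given in electronic energy at B3LYP-D3(BJ)/def2-SVP in the gas phase and a barrier is counted from the complex of the two partners, unless something else is named.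

Where does the transition state lie? The transition state comes at 41% of the stretch of the path in which the bonds change. The atoms to look at there are C5, B7, C6 and Cl9. 41% of the way along the stretch of the path in which the bonds change, the electronic energy at B3LYP-D3(BJ)/def2-SVP in the gas phase lies 24.4 kcal/mol above the complex of the two partners; C5-B7 measures 1.75 Å (bond order 0.59), C6-Cl9 measures 2.41 Å (0.25), B7-Cl9 measures 1.96 Å (0.78). In the calculation, the climb to the transition state comes to a 24.4 kcal/mol barrier in electronic energy above the complex of the two partners at B3LYP-D3(BJ)/def2-SVP in the gas phase. Beside it stands a 25.9 kcal/mol barrier in electronic energy above the complex of the two partners at ωB97M-V/def2-TZVP//B3LYP-D3(BJ)/def2-SVP in the gas phase.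

How do C6-Cl9 and B7-Cl9 stand against C5-B7 at the transition state? At the transition state, C6-Cl9 is less advanced than C5-B7, and at the transition state, B7-Cl9 is less advanced than C5-B7. How far have the three forming and breaking bonds come there as a group? The three forming and breaking bonds have made 41% of their change in bond order at the transition state, on average: by that measure (under 40% early, over 60% late) it is central; where it lies on the way, in per cent of the stretch, is another measure.

And where along the stretch does each bond reach its midpoint? C5-B7 is half changed at 34% of the stretch of the path in which the bonds change, C6-Cl9 is half changed at 52% of that stretch, and B7-Cl9 is half changed at 54% of that stretch. Do C6-Cl9 and B7-Cl9 change together or one after the other? Along the path C6-Cl9 and B7-Cl9 change together. Along the path the bonds change in one stage.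

Cl9 is the atom to look at next, with its bonds to B7 and C6. 76% of the way along the stretch of the path in which the bonds change, the electronic energy at B3LYP-D3(BJ)/def2-SVP in the gas phase lies 6.7 kcal/mol above the complex of the two partners; C5-B7 measures 1.58 Å (bond order 0.90), C6-Cl9 measures 1.86 Å (0.93), B7-Cl9 measures 2.31 Å (0.32). At 76% of that stretch the path is not yet at its end: the energy there lies 15.9 kcal/mol above the minimum at the product end of the path. The calculation gives a -9.2 kcal/mol reaction energy in electronic energy between the minima at the two ends of the path at B3LYP-D3(BJ)/def2-SVP in the gas phase.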